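`CC(=O)[C:7]#[N+:1][O-:5].CO/[CH:9]=[CH:8]/C`

Notes to self on the ring of atoms in which the bonds change. It has five members: O5, N1 and C7 come from one partner, C8 and C9 from the other. The first partner is `CC(=O)[C:7]#[N+:1][O-:5]`, where C7 carries an acetyl group on one side and a triple bond to N1 on the other, with N1 drawn positive and O5 drawn negative. The second is `CO/[CH:9]=[CH:8]/C`, a double bond with a methoxy group on C9 and a methyl group on C8. The product is `CO[C@@H:9]1[O:5][N:1]=[C:7](C(C)=O)[C@H:8]1C`, a five-membered ring as drawn, with the methoxy carbon C9 now attached to O5 and the methyl carbon C8 attached to C7.

Bookkeeping from the drawings. Two bonds form: C7-C8 forms and O5-C9 forms. C7-N1 goes from triple to double as drawn, and C8-C9 drops to a single bond. Nothing on the list breaks outright.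

Questions I want answered while walking along the path. How high is the barrier? Where on the path does the transition state lie? Do the two new bonds close together or one after the other? Does the path have one stage or more?

Conventions, so I do not get confused when I reread this: what follows is electronic energy at B3LYP-D3(BJ)/def2-SVP in the gas phase wherever nothing else is named, with each barrier counted from the complex of the two partners. Also, the charges are IAO charges and the bond orders are of Wiberg's kind, in the IAO basis.

Start at the reactant end of the stretch and look at the two gaps that have to close, carbon to carbon and oxygen to carbon. In the calculation, at 1% of the stretch of the path in which the bonds change the electronic energy at B3LYP-D3(BJ)/def2-SVP in the gas phase is 8.3 kcal/mol above the complex of the two partners, with C7-C8 at 2.54 Å (bond order 0.07), O5-C9 at 2.96 Å (0.03).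

Next thing to look for is the top of the profile. According to the computed path, the transition state comes at 18% of the stretch of the path in which the bonds change. The climb comes out as a 10.6 kcal/mol barrier in electronic energy above the complex of the two partners at B3LYP-D3(BJ)/def2-SVP in the gas phase. Redoing the energy on the same geometries yields a 13.6 kcal/mol barrier in electronic energy above the complex of the two partners at ωB97M-V/def2-TZVP//B3LYP-D3(BJ)/def2-SVP in the gas phase.

Now move on past the top, toward the middle of the stretch, and check the same two distances and their bond orders again, side by side. There, at 49% of the stretch of the path in which the bonds change the electronic energy at B3LYP-D3(BJ)/def2-SVP in the gas phase is 3.7 kcal/mol below the complex of the two partners, with C7-C8 at 1.72 Å (bond order 0.78), O5-C9 at 2.50 Å (0.31). Worth comparing the two entries for each bond against the ones at the start of the stretch when I revise this.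

On the number of stages, the path runs in one stage.

That leaves the question about the sequence of the two new bonds, and the answer from the full path is that along the path C7-C8 changes before O5-C9.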